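`C=[CH:3]C.C[N:1](N)[C:6]#N`

The forecaster thought at once of a four-centre exchange. It pictured C3, H3, N1 and C6 drawn up in one small ring, and it expected no intermediate on the way through.

What do the drawn structures say? The reaction is `C=[CH:3]C.C[N:1](N)[C:6]#N>>C[NH:1]N.C=[C:3](C)[C:6]#N`. C3 is the inner carbon of the alkene and carries a methyl group and H3. N1 carries a methyl group, an amino group and the cyano carbon C6. C3-H3 breaks and N1-C6 breaks. C6-C3 forms and N1-H3 forms. The nitrile group is drawn the same on both sides. For the names used from here on, partner A is `C=[CH:3]C`, which bears C3 and H3, and partner B is `C[N:1](N)[C:6]#N`, which bears N1 and C6.

How high would such a ring lie? The forecaster reasoned that H3 would have to bridge two heavy atoms while C6 would be partly bonded to N1 and to C3 at once. It argued that orbital phase should make an exchange of this type costly. The methyl group on C3 and the amino group on N1 were thought to ease the passage only slightly. The forecaster concluded that the barrier should lie above what ordinary bimolecular steps ask.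

Where would the hydrogen sit? The forecaster assumed that the products would be somewhat the more stable side, and it thought that this would pull the saddle point toward the reactants. It judged that a compact ring should still need both partial bonds to H3 developed. The forecaster therefore expected H3 about midway, with C3-H3 clearly stretched and N1-H3 still longer than in the product. Its guess for the saddle point was central.

Now the optimised structure, and the hydrogen to begin with. The breaking bond starts as C3-H3 measuring 1.10 Å at the reactant end of the path, and the saddle point has C3-H3 measuring 1.41 Å at the transition state. On that stretch: the forecast of 1.40 Å for C3-H3 is 0.01 Å shorter than the calculated value and counts as a hit.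

What of the other side of H3? The calculation finds N1-H3 measuring 1.37 Å, against N1-H3 measuring 1.02 Å at the product end of the path. The blind forecast of 1.30 Å for N1-H3 at the transition state is 0.07 Å shorter than the calculated value and counts as a hit.

The two bonds to C6 complete the ring of four atoms. There the geometry shows C6-C3 measuring 1.75 Å and N1-C6 measuring 1.52 Å.

Which motion carries the system over the top? The saddle point has a single imaginary frequency of 1772i cm-1. Within that mode, of the stretching of the four forming and breaking bonds in the imaginary mode, C3-H3 makes up 55%, and of the stretching of the four forming and breaking bonds in the imaginary mode, N1-H3 makes up 45%.

How far have the bonds come? A word on terms: by bond order is meant the Wiberg bond order in the IAO basis, by charge the IAO charge, at B3LYP-D3(BJ)/def2-SVP. For the hydrogen, C3-H3 has covered 58% of the way to its product bond order at the transition state, and N1-H3 has covered 44% of the way to its product bond order. For the cyano carbon, C6-C3 has covered 56% of the way to its product bond order, and N1-C6 has covered 31% of the way to its product bond order. Over the whole ring, on average the four forming and breaking bonds stand at 47% of their change in bond order. As to the place of the saddle point on the path, the blind forecast that the transition state would be central holds: the saddle point is central.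

What does it cost to reach that shape? The convention comes before any energy: barriers are counted from the separated molecules; unless something else is named they are given in electronic energy, in the gas phase, at ωB97M-V/def2-TZVP//B3LYP-D3(BJ)/def2-SVP. Bending the alkene takes 36.5 kcal/mol of electronic energy to distort partner A into its transition-state shape at B3LYP-D3(BJ)/def2-SVP in the gas phase. The cyanamide needs 33.1 kcal/mol of electronic energy to distort partner B into its transition-state shape at B3LYP-D3(BJ)/def2-SVP in the gas phase. Between the two bent fragments there is an electronic interaction energy of 1.3 kcal/mol between the two distorted partners at the transition state at B3LYP-D3(BJ)/def2-SVP in the gas phase.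

How high, then, is the pass? At the level of the geometry the result is a barrier in electronic energy above the separated molecules at B3LYP-D3(BJ)/def2-SVP in the gas phase that comes to 71.0 kcal/mol. The refined energy is a barrier in electronic energy above the separated molecules at ωB97M-V/def2-TZVP//B3LYP-D3(BJ)/def2-SVP in the gas phase that comes to 77.6 kcal/mol. Set against that figure, the blind forecast of 62.0 kcal/mol for the barrier in electronic energy above the separated molecules at ωB97M-V/def2-TZVP//B3LYP-D3(BJ)/def2-SVP in the gas phase lies 15.6 kcal/mol under the calculated value.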